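At the reactant end of the path there are two molecules to read. One is the diazo compound `C[C:5](C)=[N+:9]=[N-:6]`. C5 carries two methyl groups and is joined to N9, and N9 is joined to the terminal nitrogen N6. In this drawing N9 holds a formal plus charge and N6 a formal minus charge. The other is the alkyne `CCC[C:7]#[C:2]C`, with a propyl chain on C7 and a methyl group on C2. The reaction as drawn is `C[C:5](C)=[N+:9]=[N-:6].CCC[C:7]#[C:2]C>>CCC[C:7]1=[C:2](C)[N:6]=[N:9][C:5]1(C)C`. As drawn, from left to right, this step is a 1,3-dipolar cycloaddition of a diazo compound to an alkyne.

The product holds a five-membered ring and carries no formal charges. Both molecules go whole into it, and no atom is lost. Reading the drawing atom by atom, two bonds form: C5-C7 and N6-C2. So the carbon with the two methyl groups ends up on the alkyne carbon with the propyl chain, and the terminal nitrogen ends up on the alkyne carbon with the methyl group. C5-N9 drops to a single bond. C7-C2 is triple on the left of the arrow and double on the right. C5 keeps both its methyl groups and becomes a ring carbon with four single bonds. C7 and C2 each have two neighbours in the alkyne and three in the product, and N6 goes from one neighbour to two.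

A drawing like this tells me what connects to what, but it carries no energies and no distances. For those I go to the calculation. What follows is electronic energy at B3LYP-D3(BJ)/def2-SVP in the gas phase, with each barrier counted from the complex of the two partners, wherever nothing else is named. The bond orders are of Wiberg's kind, in the IAO basis.

Now look at the two pairs of atoms that have to meet, C5 with C7 and N6 with C2. 25% into the stretch of the path in which the bonds change, the electronic energy at B3LYP-D3(BJ)/def2-SVP in the gas phase stands at 18.3 kcal/mol above the complex of the two partners; C5-C7 is 2.39 Å long (bond order 0.20), N6-C2 is 2.36 Å long (0.18).

Where does the transition state lie? The transition state lies at 31% of the stretch of the path in which the bonds change.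

How high does the path go at that saddle point? The climb comes out as a barrier that comes to 18.8 kcal/mol above the complex of the two partners, in electronic energy at B3LYP-D3(BJ)/def2-SVP in the gas phase. Beside it stands a barrier that comes to 20.1 kcal/mol above the complex of the two partners, in electronic energy at ωB97M-V/def2-TZVP//B3LYP-D3(BJ)/def2-SVP in the gas phase.

How far have the two new bonds come at that saddle point? The two forming bonds have made 25% of their change in bond order at the transition state, on average: by that measure (under 40% early, over 60% late) it is early; where it lies on the way, in per cent of the stretch, is another measure. Along the path the bonds change in one stage.

Then back to C5-C7 and N6-C2, the two bonds that the ring needs. 75% into the stretch of the path in which the bonds change, the electronic energy at B3LYP-D3(BJ)/def2-SVP in the gas phase stands at 10.3 kcal/mol below the complex of the two partners; C5-C7 is 1.81 Å long (bond order 0.82), N6-C2 is 1.82 Å long (0.77).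

From the point at 75% of that stretch the energy has 37.5 kcal/mol yet to fall to the minimum at the product end of the path. The calculation gives a reaction energy of -47.8 kcal/mol between the minima at the two ends of the path, in electronic energy at B3LYP-D3(BJ)/def2-SVP in the gas phase.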